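A: Start with the drawing of the isopropyl member, `CC(C)[N+:1]([BH3-:9])=[C:8](C)C`. N1 carries three groups: B9 with its three hydrogens, the doubly bonded C8 with two methyl groups, and an isopropyl group. N1 bears a positive formal charge and B9 a negative one.

B: And the step itself?

A: It is drawn as `CC(C)[N+:1]([BH3-:9])=[C:8](C)C>>CC(C)[N:1]([BH2:9])[CH:8](C)C`. H9 moves from boron to carbon: the H9-C8 bond forms and the B9-H9 bond breaks. C8-N1 drops to a single bond, and the drawn product carries no formal charges.

B: What is changed in the other member, and where does it sit?

A: The other member is `[BH3-:9][N+:1](=[C:8](C)C)C1OCCO1`. Its 1,3-dioxolan-2-yl group is a five-membered ring whose attached carbon carries both ring oxygens. That group takes the place of the isopropyl group on N1. N1 is the neighbour of both C8 and B9, the two atoms that exchange H9.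

B: What would one expect from the structures alone?

A: The forecaster reasoned that the isopropyl group would ease the positive charge on N1 and would leave C8 a weaker acceptor for H9. The forecaster argued that the two oxygens should draw electron density away from N1. It reasoned that their lone pairs could not reach the double bond at N1. The reactant should then lie raised, and C8 should pull harder on H9. The forecaster expected the product to bear the withdrawing carbon more easily than the charged reactant. It expected no offsetting penalty from the size of either group. It expected the 1,3-dioxolan-2-yl member to have the lower barrier, and it guessed a figure for the gap. Energies are given in electronic energy at ωB97M-V/def2-TZVP//B3LYP-D3(BJ)/def2-SVP in the gas phase, unless something else is named, and a barrier is counted from the reactant at its lowest located minimum. The blind forecast that the 1,3-dioxolan-2-yl member would have the lower barrier holds: the barrier in electronic energy above the reactant at its lowest located minimum at ωB97M-V/def2-TZVP//B3LYP-D3(BJ)/def2-SVP in the gas phase for the 1,3-dioxolan-2-yl member, 20.8 kcal/mol, is lower than that for the isopropyl member, 24.8 kcal/mol. On the size of the gap, the blind forecast of 2.0 kcal/mol for the gap by which the 1,3-dioxolan-2-yl member would lie below the other, both barriers taken in electronic energy above the reactant at its lowest located minimum at ωB97M-V/def2-TZVP//B3LYP-D3(BJ)/def2-SVP in the gas phase, came out 2.0 kcal/mol too small, which counts as a hit.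

B: Set the two members side by side once more, in plain terms.

A: In the calculation, the barrier in electronic energy above the reactant at its lowest located minimum at ωB97M-V/def2-TZVP//B3LYP-D3(BJ)/def2-SVP in the gas phase of the 1,3-dioxolan-2-yl member lies 4.0 kcal/mol below that of the isopropyl member.

B: What about the saddle points? How far has H9-C8 come, and then B9-H9?

A: Bond orders are Wiberg bond orders in the IAO basis, at B3LYP-D3(BJ)/def2-SVP. The two members are about the same in the H9-C8 distance, the B9-H9 distance, the mean share of their change in bond order that the two forming and breaking bonds have made and the synchronicity, all at the transition state. As for the place on the path, the transition state is early in both members.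

B: Where does the step end?

A: The reaction energy in electronic energy between the separate, relaxed molecules of the two sides at ωB97M-V/def2-TZVP//B3LYP-D3(BJ)/def2-SVP in the gas phase for the 1,3-dioxolan-2-yl member, -29.6 kcal/mol, is lower than that for the isopropyl member, -23.7 kcal/mol.

B: And the barriers at the level of the geometries?

A: The barrier in electronic energy above the reactant at its lowest located minimum at B3LYP-D3(BJ)/def2-SVP in the gas phase for the 1,3-dioxolan-2-yl member, 22.5 kcal/mol, is lower than that for the isopropyl member, 27.0 kcal/mol.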